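`FC(F)(F)[C@@H:2]1[CH:7]=[CH:5][CH:4]=[CH:3]1>>FC(F)(F)[C:2]1=[CH:7][CH:5]=[CH:4][CH2:3]1`

`c1ccc([C@@H:2]2[CH:7]=[CH:5][CH:4]=[CH:3]2)cc1>>c1ccc([C:2]2=[CH:7][CH:5]=[CH:4][CH2:3]2)cc1`

Read from left to right, both reactions drawn here are of one class: each is a [1,5]-sigmatropic hydrogen shift.

The single change between the two structures is the group on C2: a trifluoromethyl group in the trifluoromethyl member, a phenyl group in the phenyl member. Each reactant is a cyclopentadiene, a ring of five carbon atoms with two double bonds and one saturated carbon. That saturated carbon is C2, which bears the varied group and H2, and its ring neighbours are C7 and C3. The double bonds are drawn at C7-C5 and C4-C3, joined through the single bond C5-C4. In both members the same bonds change: H2-C2 breaks and H2-C3 forms, which carries H2 to the neighbouring ring atom C3. C2-C7 rises to a double bond, C5-C4 rises to a double bond, C7-C5 drops to a single bond, and C4-C3 drops to a single bond. The varied group sits directly on a reacting atom, C2, the atom that loses its bond to H2, and it stays bonded to C2 in the product. C3, the atom that gains H2, lies next to that position. Each product is again a cyclopentadiene, with C3 as its saturated ring carbon and the varied group on C2, one end of the C2-C7 double bond.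

Both kinds of energy rest on the geometries computed at B3LYP-D3(BJ)/def2-SVP, and the harmonic frequencies are computed there too; either member's barrier starts from the reactant at its lowest located minimum; all barriers here come from one level, B3LYP-D3(BJ)/def2-SVP, in the gas phase; gaps of 1.0 kcal/mol or less are left uncalled; for the free energies every molecule counts as an ideal gas at 1 atm and 298.15 K.

The trifluoromethyl member comes to a barrier of 27.1 kcal/mol in electronic energy, the phenyl member to one of 23.0 kcal/mol: the phenyl member has the lower one, by 4.1 kcal/mol.

The trifluoromethyl member's barrier stands at 24.7 kcal/mol and the phenyl member's at 21.1 kcal/mol in free energy; the gap is 3.6 kcal/mol, and the lower barrier is the phenyl member's.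

Between electronic energy and free energy the two barriers move by -2.4 kcal/mol (the trifluoromethyl member) and -1.9 kcal/mol (the phenyl member): the gap (the phenyl member's barrier less the trifluoromethyl member's) goes from -4.1 kcal/mol to -3.6 kcal/mol and so moves by 0.5 kcal/mol.

Taking the counted pairs of the class together, 146 pairs of 105 reactions, the same change of the kind of energy moves a barrier by 1.7 kcal/mol in the median and a pair's gap by 0.3 kcal/mol, sizes without sign; eight of ten gaps move by 0.8 kcal/mol or less; where the gap is called in electronic energy, in 58 pairs, the order holds in free energy in 53, turns in none and is too close to call in 5; this pair is one of those counted.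

As for a further pair of this class, carry the gap over from electronic energy to free energy unchanged and allow 0.8 kcal/mol, which covers eight cases of ten; a barrier by itself moves by 1.7 kcal/mol in the median, at least twice as far as a gap (0.3 kcal/mol); none of these numbers says how accurate the harmonic treatment is.

This pair's gap moves by 0.5 kcal/mol, within the 0.8 kcal/mol that eight of ten keep; the phenyl member has the lower barrier in electronic energy and in free energy alike: the order holds.

How often such an estimate holds was counted on some computed cases of the class; for further cases it may hold less often.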